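In `CC[CH2:5][NH:8][CH2:3]C>>CC[CH-:5]/[NH+:8]=[CH:3]\C.[H][H]`, the bond to be made is H5-H3, and the bonds to be broken are C5-H5 and C3-H3. The bonds that change in this step: a hydrogen-hydrogen bond forms, two carbon-hydrogen bonds break and a carbon-nitrogen single bond becomes a double bond; the members of its class, steps that start from one molecule, drawn from two public data sets and recomputed here, share this pattern. In the steps of one class the same bonds change and the same ones share an atom; the members have at most 7 non-hydrogen atoms. The reactant `CC[CH2:5][NH:8][CH2:3]C` is a secondary amine with an ethyl and a propyl group on nitrogen: N8 carries one hydrogen and joins the two carbon chains. The two carbons that give up hydrogen are the ones bonded to N8, one on each side of it. C3 is the methylene carbon of the ethyl group; it bears H3, a second hydrogen and a methyl group. C5 is the methylene carbon of the propyl group; it bears H5, a second hydrogen and an ethyl group. H5 and H3 start on different carbons, with N8 between those carbons. At the saddle point the reacting atoms form a ring of five atoms, running H5, C5, N8, C3, H3 and back to H5. The products are dihydrogen, `[H][H]`, and the open-chain species `C/[CH:3]=[NH+:8]\[CH-:5]CC`. In that species C3-N8 rises to a double bond, N8 bears a formal positive charge, and C5 bears a formal negative charge, one hydrogen and the ethyl group, while C3 bears one hydrogen and the methyl group. B3LYP-D3(BJ)/def2-SVP, gas phase, for energies, geometries and harmonic frequencies alike; in this class one molecule passes through the saddle point, and both barriers count from the minimum at the reactant end of the path. At absolute zero the vibrations still hold energy, the zero-point energy; its change up to the saddle point corrects the electronic barrier. This step's barrier is 68.1 kcal/mol in electronic energy and 63.1 kcal/mol with zero-point energy: a correction of -5.0 kcal/mol. Counted over 40 of the class's steps, the correction has a median of -6.0 kcal/mol; the middle four fifths reach from -6.4 kcal/mol to -5.3 kcal/mol; the step told here lies over that range. A margin of 0.7 kcal/mol around the electronic barrier less 6.0 kcal/mol took in at least four in five of these steps: keep it for a further step. What the median correction gives here, 62.1 kcal/mol, misses the computed 63.1 kcal/mol by 1.0 kcal/mol: outside the margin. On the same geometries the more reliable ωB97M-V/def2-TZVP gives this step an electronic barrier of 76.1 kcal/mol.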